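Which bonds have to be made and broken in `O=[S@@:6](c1ccccc1)[O:2][CH2:8][CH:3]=[CH2:4]>>O=[S@:6](c1ccccc1)([CH2:4][CH:3]=[CH2:8])=[O:2]`, and what does the calculation give for the barrier of this step?

The bond to be made is C4-S6, and the bond to be broken is C8-O2. As drawn, from left to right, this step is a [2,3] rearrangement of an allyl sulfinate to an allyl sulfone. Start with the reactant. S6 is bonded to three atoms: a phenyl carbon, an unlabelled oxygen through a double bond, and O2 through a single bond. O2 carries the allyl chain at its methylene carbon C8. C8 is joined to C3, and C3 is double-bonded to the terminal methylene carbon C4. C8 and C4 each bear two hydrogens as drawn, on either side of C3, which bears one. In the product, S6 is bonded to four atoms: the phenyl carbon, the unlabelled oxygen, O2 and C4. Three further bonds differ in the drawing: C4-C3 drops to a single bond, C3-C8 rises to a double bond, and O2-S6 rises to a double bond. At the saddle point the reacting atoms S6, O2, C8, C3 and C4 form a ring of five atoms.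

As its zero a barrier has the reactant at its lowest located minimum; the barriers told here are electronic energies, all at B3LYP-D3(BJ)/def2-SVP; every structure stays as optimised in the gas phase; a solvent model changes the energy alone. From a conductor-like polarizable continuum model of acetonitrile to the SMD (solvation model based on density) continuum model of acetonitrile this step's barrier goes from 31.3 kcal/mol to 31.7 kcal/mol: the change of model shifts the barrier by +0.4 kcal/mol. In the class as counted, 96 steps, the shift of the barrier has +0.5 kcal/mol as its median and +0.3 kcal/mol to +0.9 kcal/mol as the span of eight in ten; this step is one of the counted; it lies within that span. With a further step of the class in view, the barrier in the conductor-like model of acetonitrile plus 0.5 kcal/mol serves as the estimate of the one in the SMD model of acetonitrile, the margin being 0.4 kcal/mol, the span's greatest distance from the median; the margin tells how well the one model's barrier can stand in for the other's, nothing on either model's accuracy; at 0.4 kcal/mol the margin is over half of the median's 0.5 kcal/mol: the rule says which way the barrier shifts rather than how far. For the step at hand, 31.3 kcal/mol plus 0.5 kcal/mol gives 31.8 kcal/mol; the calculation in the SMD model of acetonitrile gives 31.7 kcal/mol, a distance of 0.1 kcal/mol, inside the margin; without the 0.5 kcal/mol of the rule the gap is 0.4 kcal/mol.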